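Reacting atoms and what sits on them, straight off the drawing: `COc1ccc(C[C:3]#[CH:9])cc1.C[S:4][OH:5]>>COc1ccc(C[C:3](=[CH2:9])[S@@:4](C)=[O:5])cc1`. The left side holds two molecules. One is a terminal alkyne: C9 is the end carbon and carries its own hydrogen, while C3, the inner alkyne carbon, carries a methylene group that ties it to a benzene ring with a methoxy group para to that link. The other is the small sulfenic acid, with a methyl group on S4 and H5 on O5. The step drawn here, read from left to right, is a syn addition of a sulfenic acid to an alkyne over five centres, giving the vinyl sulfoxide. The right side holds one molecule. Two bonds are new there: C3-S4 joins the sulfur to the inner alkyne carbon, and C9-H5 puts the acid's hydrogen on the end carbon. One bond is gone, O5-H5. The alkyne's triple bond, C9-C3, is drawn as a double bond on the product side, and C9 is now a methylene end with the former H5 as one of its two hydrogens. The sulfur-oxygen bond is drawn single in the acid and double in the product, and the product's drawing gives S4 a defined configuration.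

A reaction energy here is the product side's energy less the reactant side's, taken between the separate, relaxed molecules of the two sides; the class is one in which two molecules become one; geometries, harmonic frequencies and energies are all computed at B3LYP-D3(BJ)/def2-SVP in the gas phase; 298.15 K, every species an ideal gas at 1 atm. The electronic reaction energy of this step, -29.3 kcal/mol, becomes -13.0 kcal/mol in free energy: the correction amounts to +16.3 kcal/mol. The entropy term alone comes to +14.1 kcal/mol: the product is one molecule where two moved and turned freely, and that motion is now vibration; beside the entropy term stands +2.2 kcal/mol of zero-point energy and thermal enthalpy. Over all 22,021 computed steps in which two molecules become one, whatever their class, none larger than 28 non-hydrogen atoms, the corrections have their median at +18.1 kcal/mol; +16.1 kcal/mol to +19.7 kcal/mol holds four in five; for a step whose class is not counted, that gives: electronic reaction energy plus 18.1 kcal/mol, margin 2.0 kcal/mol. That count is mostly of cycloadditions, though, and a whole class of any kind can lie outside its margin, often at about 15 kcal/mol. Within the class, over 289 counted steps, the correction has its median at +15.2 kcal/mol; +14.0 kcal/mol to +16.5 kcal/mol holds four of five; the step told here stands inside that range. For a further step of the class: add 15.2 kcal/mol to its electronic reaction energy to obtain the one in free energy; margin 1.3 kcal/mol, that range's farthest reach from its median; both margins are on the correction between the two kinds of energy, neither on the level's own error. Worked on this step, the rule by the count of molecules gives -11.2 kcal/mol; computed: -13.0 kcal/mol; 1.8 kcal/mol apart, inside the count's margin of 2.0 kcal/mol. With the class known, -29.3 kcal/mol plus 15.2 kcal/mol comes to -14.1 kcal/mol, which leaves 1.1 kcal/mol to the computed -13.0 kcal/mol, inside the class's margin of 1.3 kcal/mol; of the two the class's rule lands nearer.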